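In the drawn reaction `O=c1o[cH:6][cH:9][cH:7][cH:4]1.C[C:5](C)=[CH2:8]>>C[C:5]1(C)[C@H:6]2OC(=O)[C@H:4]([CH:7]=[CH:9]2)[CH2:8]1`, the ring oxygen of the pyrone sits on C6 and the ring carbonyl carbon sits on C4, and each of these two reacting carbons bears one hydrogen. As drawn, from left to right, this step is a Diels-Alder reaction of a 2-pyrone with an alkene.

The four carbons C6, C9, C7 and C4 form the diene of the pyrone, with C6 and C4 as its ends; C9 and C7 each bear one hydrogen. The alkene has two different ends: C5 bears two methyl groups and C8 bears two hydrogens. Two bonds form. C4-C8 joins the diene end beside the carbonyl carbon to the methylene end of the alkene, and C6-C5 joins the diene end beside the ring oxygen to the carbon with the two methyl groups. C8-C5, C9-C6 and C4-C7 each drop to a single bond, and C7-C9 rises to a double bond. New in the product is a six-membered carbocycle, spanned by the ester bridge from C4 to C6. C5 is now a quaternary carbon, C8 a methylene group, and C4 and C6 are bridgehead carbons that each keep one hydrogen.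

In this class two molecules meet at the saddle point; its barriers here are measured from the separated molecules, at B3LYP-D3(BJ)/def2-SVP, on that level's own geometries and harmonic frequencies, each gas ideal at 1 atm, 298.15 K. From electronic to Gibbs free energy a barrier adds three changes: zero-point energy, thermal enthalpy, and entropy times minus the temperature. This step has an electronic barrier of 18.5 kcal/mol; in free energy it stands at 33.3 kcal/mol: a correction of +14.8 kcal/mol. +14.0 kcal/mol is the entropy term by itself: where two molecules moved and turned freely, one unit does so at the saddle point, and the rest has become vibration. 180 steps counted for the class: a median correction of +15.5 kcal/mol, four in five between +14.8 kcal/mol and +16.3 kcal/mol; this step's correction lies at the lower end of that range. For a further step of the class: its electronic barrier plus 15.5 kcal/mol, margin 0.8 kcal/mol: enough in at least four of five counted steps. Applied here the rule yields 34.0 kcal/mol, the calculation 33.3 kcal/mol; that leaves 0.7 kcal/mol, which is inside the margin.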